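What does `C[C:6](=O)[C@H:5](C)[C:1](=O)[NH2:3]>>C[CH:5]=[C:1]=O.C[C:6](=O)[NH2:3]` do to its bonds, and what barrier does the calculation give for it?

C6-N3 has to be made, and C5-C6 and C1-N3 have to be broken. In this step a carbon-nitrogen bond forms, a carbon-carbon bond breaks, a carbon-nitrogen bond breaks and a carbon-carbon single bond becomes a double bond; the steps of its class, steps that start from one molecule, taken from two public data sets and computed anew, all share this pattern of bonds between the same elements. The class takes in which changing bonds share an atom and leaves out all else in a structure; in size the members go up to 10 non-hydrogen atoms.

Let us read the reactant atom by atom. It is a single molecule with a carbonyl group on each side of C5, and each of the two carbonyl carbons is bonded to C5. C6 is a ketone carbon and bears a methyl group and its oxygen. C5 is a stereocentre and bears a methyl group and one hydrogen. C1 is an amide carbon and bears its oxygen and the nitrogen N3, which carries two hydrogens. The atoms C6, C5, C1 and N3 form an open chain in the reactant, with C6 at one end and N3 at the other. At the saddle point the reacting atoms C1, C5, C6 and N3 form a ring of four atoms. One molecule goes in and two come out. C5-C1 rises to a double bond in the ketene `C[CH:5]=[C:1]=O`, where C1 bears its oxygen and C5 bears its methyl group and hydrogen. C6-N3 is the new bond of the amide `C[C:6]([NH2:3])=O`, where C6 bears its methyl group, its oxygen and N3.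

Geometries from B3LYP-D3(BJ)/def2-SVP; on them electronic energies in the gas phase, barriers from the minimum at the reactant end of the path. This step's barrier reads 58.5 kcal/mol at B3LYP-D3(BJ)/def2-SVP and 61.6 kcal/mol at ωB97M-V/def2-TZVP, a move by +3.1 kcal/mol. Eight of ten of the 419 steps of its class computed alike show a move between +0.7 kcal/mol and +7.7 kcal/mol, with a median of +3.8 kcal/mol: this step lies inside that span. The class's median move, +3.8 kcal/mol, is smaller than the allowance, so it is the allowance that counts; for a next step of this class computed alike, add the class's median to its barrier at B3LYP-D3(BJ)/def2-SVP and allow 3.9 kcal/mol either way for the barrier at ωB97M-V/def2-TZVP: in the class itself that held for eight of ten or more of the steps. This step's own two misses: 3.1 kcal/mol with nothing added, 0.7 kcal/mol with the median added (62.3 kcal/mol against 61.6 kcal/mol); the second is within the allowance. This step is itself among the 419 steps counted.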